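In `[N-:3]=[N+:9]=[O:7].C[Si](C)(C)[C:2]#[CH:5]>>C[Si](C)(C)[c:2]1[n:3][n:9][o:7][cH:5]1`, the bonds to be made are O7-C5 and N3-C2, and no atom pair is drawn as coming apart.

As drawn, from left to right, this step is a 1,3-dipolar cycloaddition of nitrous oxide to an alkyne.

What are the two molecules on the left? `[N-:3]=[N+:9]=[O:7]` is nitrous oxide, a chain of N3, N9 and O7, with the formal negative charge on N3 and the formal positive charge on N9. `[CH:5]#[C:2][Si](C)(C)C` is an alkyne with a triple bond between C2 and C5.

What sits at the reacting atoms? C2 carries a trimethylsilyl group and C5 carries one hydrogen. The new bonds join the nitrogen end N3 to the silyl-bearing C2, and the oxygen end O7 to the hydrogen-bearing C5.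

What stands on the right? `C[Si](C)(C)[c:2]1[cH:5][o:7][n:9][n:3]1` is a single molecule with a five-membered ring, running C2, N3, N9, O7, C5, and with no formal charges. O7-N9, N9-N3 and C5-C2, drawn as multiple bonds on the left, are ring bonds here.

The geometries come from B3LYP-D3(BJ)/def2-SVP and stay the same at both levels; the comparison is of electronic energies in the gas phase; reaction energies are differences between the separate, relaxed molecules of the two sides.

This step's reaction energy is -39.5 kcal/mol at B3LYP-D3(BJ)/def2-SVP and -33.9 kcal/mol at B3LYP-D3(BJ)/def2-TZVP; the shift is +5.6 kcal/mol.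

Among the 119 steps counted for this class, the median shift is +5.8 kcal/mol, with eight of ten between +5.3 kcal/mol and +6.3 kcal/mol; this step, one of those counted, lies inside that span.

For a further step of this class, add 5.8 kcal/mol to its reaction energy at B3LYP-D3(BJ)/def2-SVP to estimate the one at B3LYP-D3(BJ)/def2-TZVP; 0.5 kcal/mol is the margin (how far that span reaches from its median); the margin tells how well the one level can stand in for the other in this class, not how accurate either is.

Applied to this step, the rule turns -39.5 kcal/mol into -33.7 kcal/mol (plus 5.8 kcal/mol); at B3LYP-D3(BJ)/def2-TZVP the calculation gives -33.9 kcal/mol; the difference, 0.2 kcal/mol, is inside the margin; taken over unchanged, the value at B3LYP-D3(BJ)/def2-SVP would lie 5.6 kcal/mol from the one at B3LYP-D3(BJ)/def2-TZVP.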